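Next to the reacting atoms of `O=[C:6]1[CH2:5]/[C:4](=C/c2ccncc2)[O:8]1>>O=[C:6]=[O:8].C(c1ccncc1)=[C:4]=[CH2:5]` sit a carbonyl oxygen on C6 and, on C4, an exocyclic carbon-carbon double bond whose outer carbon bears one hydrogen and a pyridine ring, attached through the ring carbon opposite the pyridine nitrogen. As drawn, from left to right, this step is a loss of carbon dioxide from a 4-alkylidene beta-lactone to an allene. The reactant `O=[C:6]1[CH2:5]/[C:4](=C/c2ccncc2)[O:8]1` has a four-membered ring of C4, C5, C6 and O8, in which C5 is a methylene group between C4 and C6, and O8 is the ring oxygen joining C6 to C4. Two ring bonds break, C5-C6 and O8-C4, and the one molecule becomes two. C6 now bears O8 and the former carbonyl oxygen in `O=[C:6]=[O:8]`, where C6-O8 rises to a double bond. In `[CH2:5]=[C:4]=Cc1ccncc1`, C5-C4 rises to a double bond, and C4 is the central carbon of the allene, bonded to the methylene end C5 and to the carbon that bears the pyridine ring. Electronic energies in the gas phase, barriers from the reactant at its lowest located minimum; both levels on geometries from B3LYP-D3(BJ)/def2-SVP. -0.9 kcal/mol: by so much this step's barrier moves from B3LYP/def2-SVP, 50.2 kcal/mol, to B3LYP-D3(BJ)/def2-SVP, 49.3 kcal/mol. Its class, 60 steps computed alike, has a median of -0.8 kcal/mol for that change, with eight of ten from -1.4 kcal/mol to -0.4 kcal/mol: this step lies inside that span. The barrier at B3LYP/def2-SVP with the class's median added came within 0.6 kcal/mol of the barrier at B3LYP-D3(BJ)/def2-SVP in eight of ten or more of these steps: allow for as much on a next step of the class. Left as it stands, this step's 50.2 kcal/mol at B3LYP/def2-SVP lies 0.9 kcal/mol from its barrier at B3LYP-D3(BJ)/def2-SVP; the class's median added gives a sum of 49.4 kcal/mol, 0.1 kcal/mol away: within the allowance. This step is itself among the 60 steps counted.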